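Let me read the two partners. In `C[C:4](=[C:9]=O)C(C)C`, C4 carries a methyl group and an isopropyl group and is double-bonded to C9, the central carbon of the ketene, which also holds an oxygen. In `COC[CH:5]=[O:2]`, C5 is the aldehyde carbon: it holds one hydrogen and a methoxymethyl group and is double-bonded to O2.

Now the product. `COC[C@H:5]1[O:2][C:9](=O)[C@:4]1(C)C(C)C` has a ring of four atoms: C4, C5, O2 and C9. So C4-C5 forms and C9-O2 forms. C4-C9 drops to a single bond. C5-O2 drops to a single bond. C9 keeps its other oxygen outside the ring.

The saddle point of this step and the minima on both sides were optimised at B3LYP-D3(BJ)/def2-SVP in gas phase. Every other level is a single point on those geometries. So I have questions. How high is the barrier? How far does that number differ from level to level? And the reaction energy?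

I fix my convention now: unless something else is named, an energy here is an electronic energy at B3LYP-D3(BJ)/def2-SVP in the gas phase, and a barrier is counted from the separated molecules.

I take the other levels one at a time and ask what leaving the geometry's own level does to the barrier. My first stop: set against B3LYP-D3(BJ)/def2-SVP, B3LYP/6-31G(d)//B3LYP-D3(BJ)/def2-SVP raises the barrier, counted from the separated molecules, by 7.1 kcal/mol, both in electronic energy in the gas phase. Second stop: set against B3LYP-D3(BJ)/def2-SVP, B3LYP-D3(BJ)/def2-TZVP//B3LYP-D3(BJ)/def2-SVP raises the barrier, counted from the separated molecules, by 3.7 kcal/mol, both in electronic energy in the gas phase. Next I change the name of the method, and here set against B3LYP-D3(BJ)/def2-SVP, M06-2X/6-311+G(d,p)//B3LYP-D3(BJ)/def2-SVP raises the barrier, counted from the separated molecules, by 4.7 kcal/mol, both in electronic energy in the gas phase. I keep that method and change its basis set: set against B3LYP-D3(BJ)/def2-SVP, M06-2X/6-31G(d)//B3LYP-D3(BJ)/def2-SVP raises the barrier, counted from the separated molecules, by 1.5 kcal/mol, both in electronic energy in the gas phase. Final stop, a third method: set against B3LYP-D3(BJ)/def2-SVP, PBE0-D3(BJ)/def2-TZVP//B3LYP-D3(BJ)/def2-SVP moves the barrier, counted from the separated molecules, by 0.6 kcal/mol, which counts as about the same, both in electronic energy in the gas phase.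

Now the barriers themselves, in the same order, with the geometry's own level in front. On the geometries optimised at B3LYP-D3(BJ)/def2-SVP, the saddle point's and those of the minima on both sides, the barrier in electronic energy above the separated molecules in the gas phase comes to 20.2 kcal/mol at B3LYP-D3(BJ)/def2-SVP, 27.3 kcal/mol at B3LYP/6-31G(d), 23.9 kcal/mol at B3LYP-D3(BJ)/def2-TZVP, 24.9 kcal/mol at M06-2X/6-311+G(d,p), 21.7 kcal/mol at M06-2X/6-31G(d) and 20.8 kcal/mol at PBE0-D3(BJ)/def2-TZVP.

Now the reaction energy, the step counted from the separate partners to the four-membered ring. I write down a reaction energy in electronic energy between the separate, relaxed molecules of the two sides at B3LYP-D3(BJ)/def2-SVP in the gas phase that comes to -36.4 kcal/mol. Beside it I set a reaction energy in electronic energy between the separate, relaxed molecules of the two sides at B3LYP/6-31G(d)//B3LYP-D3(BJ)/def2-SVP in the gas phase that comes to -29.5 kcal/mol. Then comes a reaction energy in electronic energy between the separate, relaxed molecules of the two sides at B3LYP-D3(BJ)/def2-TZVP//B3LYP-D3(BJ)/def2-SVP in the gas phase that comes to -29.4 kcal/mol. Next I note a reaction energy in electronic energy between the separate, relaxed molecules of the two sides at M06-2X/6-311+G(d,p)//B3LYP-D3(BJ)/def2-SVP in the gas phase that comes to -36.2 kcal/mol. I add a reaction energy in electronic energy between the separate, relaxed molecules of the two sides at M06-2X/6-31G(d)//B3LYP-D3(BJ)/def2-SVP in the gas phase that comes to -41.3 kcal/mol. I end with a reaction energy in electronic energy between the separate, relaxed molecules of the two sides at PBE0-D3(BJ)/def2-TZVP//B3LYP-D3(BJ)/def2-SVP in the gas phase that comes to -38.8 kcal/mol.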